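`O=[C:6]=[CH:5]Cl.CCOC[CH:8]=[O:3]`

Notes to self on this one. Bonds to deal with: C5-C8 forms, C6-O3 forms, C5-C6 drops to a single bond, and C8-O3 drops to a single bond. The whole step as labelled: `O=[C:6]=[CH:5]Cl.CCOC[CH:8]=[O:3]>>CCOC[C@@H:8]1[C@@H:5](Cl)[C:6](=O)[O:3]1`.

Two molecules go in. One partner is chloroketene, `O=[C:6]=[CH:5]Cl`: a short chain of oxygen, C6 and C5, with a double bond on each side of C6. C5 carries one chlorine and one hydrogen. C6 carries nothing beyond its oxygen and C5.

The other partner is ethoxyacetaldehyde, `CCOC[CH:8]=[O:3]`. C8 is the formyl carbon, O3 is its oxygen, and C8 has one hydrogen. Next to C8 sits a methylene carbon, and that methylene carbon is bound to the ether oxygen of an ethoxy group. Reading the groups off the drawing: the chlorine stands directly on a reacting carbon, and the ether oxygen stands one carbon away from C8.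

Now the product, `CCOC[C@@H:8]1[C@@H:5](Cl)[C:6](=O)[O:3]1`. It is a lactone with a four-membered ring. Going round that ring: O3, C8, C5, C6, and back to O3. O3 is the ring oxygen. The oxygen that came in on the ketene stays outside the ring as the carbonyl oxygen on C6. The chlorine stays on C5, beside its hydrogen, and the ethoxymethyl chain stays on C8, beside its hydrogen. The carbon bearing the chlorine is now bonded to the carbon bearing that chain. The ether part of the chain is untouched. C5 and C8 are stereocentres in the drawing, and neither reactant has one. Every atom of both reactants is in the product.

For this reaction's class there is a card, counted over 30 reactions that we computed ourselves; as drawn, each is a [2+2] cycloaddition of a ketene with a carbonyl compound to a beta-lactone, and each has a path that joins its two ends; all of them pair a monosubstituted ketene with an aliphatic aldehyde, vary in the group on the ketene's end carbon and in the group on the methylene carbon beside the formyl group, and have a halogen and a group bound through O, N, S or Se as their varied groups. Energies are electronic energies at ωB97M-V/def2-TZVP//B3LYP-D3(BJ)/def2-SVP in the gas phase; a barrier counts from the separated molecules. On the card the middle eight tenths of the barriers run from 10.9 kcal/mol to 19.7 kcal/mol, around a median of 16.5 kcal/mol. The card's test on itself: each member is left out in turn and given the median of the others; the mean absolute error is 3.2 kcal/mol, and 40% of the estimates lie within two kcal/mol. Left out in its turn, this reaction is given 16.2 kcal/mol. Computed for this reaction itself, the barrier is 17.0 kcal/mol. Among the card's barriers this one lies inside the span that holds eight of ten. The estimate missed by 0.8 kcal/mol, too low; that is smaller than the card's mean error of 3.2 kcal/mol. At the saddle point, C5-C8 measures 2.22 Å to 2.50 Å in eight of ten of the card's reactions, 2.35 Å by the card's estimate and 2.35 Å in the calculation; C6-O3 measures 1.63 Å to 1.90 Å in eight of ten of the card's reactions, 1.79 Å by the card's estimate and 1.78 Å in the calculation. As judged by how far its bonds have changed, the saddle point is early.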